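What sits on the reacting atoms in `C[CH:7]=[C:6]=O.C1CC([CH:1]=[O:5])C1>>C[C@@H:7]1[C:6](=O)[O:5][C@@H:1]1C1CCC1`? Read the left side with me. In the ketene `C[CH:7]=[C:6]=O`, C7 bears a methyl group and one hydrogen, and C6 bears only its oxygen beyond C7, with a double bond on either side of it. In the aldehyde `[O:5]=[CH:1]C1CCC1`, C1 bears one hydrogen and a cyclobutyl group, and O5 is joined to C1 alone, by a double bond.

The step drawn here, read from left to right, is a [2+2] cycloaddition of a ketene with a carbonyl compound to a beta-lactone.

What must change to take you from the left side to the right? Two bonds form. C7-C1 is a new bond that joins the methyl-bearing carbon of the ketene to the aldehyde carbon. C6-O5 is a new bond that joins the oxygen-bearing carbon of the ketene to the aldehyde oxygen. So you pair carbon with carbon on one side and carbon with oxygen on the other. And the two double bonds that these atoms held? C7-C6 drops to a single bond, and C1-O5 drops to a single bond. The drawn structures break no bond at all. What about the oxygen on C6 that carries no label? It takes part in neither new bond and stays doubly bonded to C6.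

What is new in `C[C@@H:7]1[C:6](=O)[O:5][C@@H:1]1C1CCC1`? A four-membered ring of C7, C6, O5 and C1, with O5 as its one oxygen. C6 is now a ring carbonyl carbon, C7 keeps its methyl group and hydrogen, and C1 keeps its cyclobutyl group and hydrogen. Both C7 and C1 are drawn with a defined configuration.

Both barriers count from the separated molecules, at B3LYP-D3(BJ)/def2-SVP in the gas phase, with geometries and harmonic frequencies of that level; in this class two molecules meet at the saddle point.

Added here is the change in zero-point energy, the energy that a molecule's vibrations keep even at absolute zero.

This reaction's barrier: 18.6 kcal/mol in electronic energy, 20.1 kcal/mol with zero-point energy; the correction is +1.5 kcal/mol.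

380 reactions of the class are counted: their median correction is +1.6 kcal/mol, and four of five run from +1.2 kcal/mol to +1.9 kcal/mol.

For a further reaction of the class: its electronic barrier plus 1.6 kcal/mol, margin 0.4 kcal/mol: enough in at least four of five counted reactions.

For this reaction the sum is 20.2 kcal/mol, the computed barrier 20.1 kcal/mol: a gap of 0.1 kcal/mol, inside the margin.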